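How far does the barrier of this step move when the same saddle point is taken to other levels of theory?

Start from what is drawn: `C/[N:3]=[C:1](\c1ccc(F)cc1)[O:4][c:9]1ccccc1>>C[N:3]([C:1](c1ccc(F)cc1)=[O:4])[c:9]1ccccc1`. On the left, C1 carries a fluorophenyl ring, a double bond to N3 and a single bond to O4. N3 carries a methyl group, and O4 carries the plain phenyl ring through its carbon C9. On the right, the methyl group and the fluorophenyl-bearing C1 are still on N3, and the plain phenyl ring now stands on N3 as well. So C9-N3 forms and C9-O4 breaks. Within the same drawing, O4-C1 rises to a double bond and C1-N3 drops to a single bond.

The step drawn here, read from left to right, is a Chapman rearrangement.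

The saddle point and the minima on both sides were optimised at B3LYP-D3(BJ)/def2-SVP in the gas phase. That one set of geometries then serves every further level, each of them a single point on it. Two questions are open. What does each further level do to the barrier, and in which direction? And where do the barriers themselves come out, level by level?

One convention comes in here: unless something else is named, an energy here is an electronic energy at B3LYP-D3(BJ)/def2-SVP in the gas phase, and a barrier is counted from the reactant at its lowest located minimum.

Take the shifts, one level at a time, with the B3LYP name in its second form at the start. Set against B3LYP-D3(BJ)/def2-SVP, B3LYP/6-31G(d)//B3LYP-D3(BJ)/def2-SVP moves the barrier, counted from the reactant at its lowest located minimum, by 0.3 kcal/mol, which counts as about the same, both in electronic energy in the gas phase. Next comes a second functional, with its two basis sets in turn. Set against B3LYP-D3(BJ)/def2-SVP, M06-2X/6-31G(d)//B3LYP-D3(BJ)/def2-SVP raises the barrier, counted from the reactant at its lowest located minimum, by 4.0 kcal/mol, both in electronic energy in the gas phase; set against B3LYP-D3(BJ)/def2-SVP, M06-2X/def2-TZVP//B3LYP-D3(BJ)/def2-SVP raises the barrier, counted from the reactant at its lowest located minimum, by 3.6 kcal/mol, both in electronic energy in the gas phase. A third functional comes after that, again with two basis sets. Set against B3LYP-D3(BJ)/def2-SVP, ωB97X-D/def2-SVP//B3LYP-D3(BJ)/def2-SVP moves the barrier, counted from the reactant at its lowest located minimum, by 0.8 kcal/mol, which counts as about the same, both in electronic energy in the gas phase; set against B3LYP-D3(BJ)/def2-SVP, ωB97X-D/def2-TZVP//B3LYP-D3(BJ)/def2-SVP moves the barrier, counted from the reactant at its lowest located minimum, by 1.0 kcal/mol, which counts as about the same, both in electronic energy in the gas phase.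

Now the barriers themselves, in the same order of levels, with the geometry's own level at the head. The barrier in electronic energy above the reactant at its lowest located minimum in the gas phase, always with the saddle point and the minima on both sides as optimised at B3LYP-D3(BJ)/def2-SVP, comes to 39.4 kcal/mol at B3LYP-D3(BJ)/def2-SVP, 39.7 kcal/mol at B3LYP/6-31G(d), 43.4 kcal/mol at M06-2X/6-31G(d), 43.0 kcal/mol at M06-2X/def2-TZVP, 40.2 kcal/mol at ωB97X-D/def2-SVP and 40.4 kcal/mol at ωB97X-D/def2-TZVP.

What about the energy of the whole step, from the imidate-like left side to the amide on the right? The level of the optimisation gives a reaction energy of -22.3 kcal/mol in electronic energy between the separate, relaxed molecules of the two sides at B3LYP-D3(BJ)/def2-SVP in the gas phase. The single points in the same order begin with a reaction energy of -17.6 kcal/mol in electronic energy between the separate, relaxed molecules of the two sides at B3LYP/6-31G(d)//B3LYP-D3(BJ)/def2-SVP in the gas phase. They go on with a reaction energy of -19.4 kcal/mol in electronic energy between the separate, relaxed molecules of the two sides at M06-2X/6-31G(d)//B3LYP-D3(BJ)/def2-SVP in the gas phase and a reaction energy of -19.3 kcal/mol in electronic energy between the separate, relaxed molecules of the two sides at M06-2X/def2-TZVP//B3LYP-D3(BJ)/def2-SVP in the gas phase. Two single points remain: a reaction energy of -23.5 kcal/mol in electronic energy between the separate, relaxed molecules of the two sides at ωB97X-D/def2-SVP//B3LYP-D3(BJ)/def2-SVP in the gas phase and a reaction energy of -21.5 kcal/mol in electronic energy between the separate, relaxed molecules of the two sides at ωB97X-D/def2-TZVP//B3LYP-D3(BJ)/def2-SVP in the gas phase.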